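We begin with what the forecaster could see: the structures, the bonds that change, the level and the medium. It could see no number from the calculation. So let us put the step on the board as it saw it: `COC(OC)[C@H:9]1[C:5](OC)=[C:4](OC)[C:1]1=O>>COC(OC)/[CH:9]=[C:5](\OC)[C:4](OC)=[C:1]=O`. As drawn, from left to right, this step is an electrocyclic ring opening of a cyclobutenone to a vinylketene.

Now we read the drawing. The ring of the reactant has four atoms: C1, C4, C5 and C9. C1 carries the carbonyl oxygen. C4 and C5 share the ring double bond, and each carries a methoxy group. C9 carries one hydrogen and a dimethoxymethyl group. As drawn, C1-C9 breaks. On the right-hand side C5-C9 rises to a double bond, C4-C5 drops to a single bond and C1-C4 rises to a double bond. That leaves C1 with two double bonds, one to C4 and one to its oxygen.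

The forecaster reasoned that the transition state would be reached by stretching C1-C9 and twisting the ends of the ring. It expected the dimethoxymethyl group to rotate outward and the hydrogen on C9 to rotate inward. The forecaster thought that this acetal group would neither help nor hurt much. It argued that the methoxy on C5 should stabilize the reactant by conjugation with the carbonyl. It reasoned that the methoxy on C4 would slightly disfavor the ketene. The forecaster concluded that these two groups should raise the barrier a little above that of the unsubstituted parent. The forecaster pictured C1-C9 at the transition state as stretched well beyond a normal single bond yet still interacting. It expected the transition state to lie around the middle of the path. The forecaster inferred one value for the barrier and one for the length of that bond.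

Let us turn to the calculation, and first to its terms: the level is ωB97X-D/def2-TZVP//B3LYP-D3(BJ)/def2-SVP in the gas phase and the energies are given in electronic energy, unless something else is named; a barrier is counted from the reactant at its lowest located minimum. For the climb out of the ring, the calculation gives a barrier in electronic energy above the reactant at its lowest located minimum at ωB97X-D/def2-TZVP//B3LYP-D3(BJ)/def2-SVP in the gas phase that comes to 30.7 kcal/mol. The blind forecast of 29.0 kcal/mol for the barrier in electronic energy above the reactant at its lowest located minimum at ωB97X-D/def2-TZVP//B3LYP-D3(BJ)/def2-SVP in the gas phase was 1.7 kcal/mol too low, which counts as a hit. For the step as a whole, we have a reaction energy in electronic energy between the separate, relaxed molecules of the two sides at ωB97X-D/def2-TZVP//B3LYP-D3(BJ)/def2-SVP in the gas phase that comes to 19.2 kcal/mol. The path runs in one stage, and the transition state carries a single imaginary frequency of 317i cm-1.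

What about the geometry? The path runs from C1-C9 measuring 1.58 Å at the reactant end of the path to C1-C9 measuring 2.25 Å at the transition state. The forecast of 2.15 Å for C1-C9 was 0.10 Å too short, which counts as a hit.

Next we want a yardstick for the electrons: by bond order is meant the Wiberg bond order in the IAO basis, by charge the IAO charge, at B3LYP-D3(BJ)/def2-SVP. The two ends of the breaking bond start with a charge of 0.33 e on C1 at the reactant end of the path and a charge of -0.17 e on C9. The computed transition state has a charge of 0.34 e on C1 at the transition state and a charge of -0.26 e on C9.

How far has each bond come? The computed structure has a bond order of 0.34 for C1-C9, and C1-C9 has made 66% of its change in bond order. Around it we find a bond order of 1.36 for C1-C4, a bond order of 1.33 for C5-C9 and a bond order of 1.23 for C4-C5. The blind forecast that the transition state would be central does not hold: the saddle point is late.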